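`C[C:7](C)=[O+:4][O-:8].Fc1c(F)c(F)c(C[SH:2])c(F)c1F`

The question: how does the step below run from its two structures to its product, where along the path does the transition state lie, and how do the bonds change?

The first partner has C7 at its centre: C7 carries two methyl groups and a double bond to O4. O4 bears the formal positive charge and is joined to O8, which bears the formal negative charge. O8 has O4 as its sole neighbour. The second partner has S2 as its reacting atom: S2 carries H2 and a methylene group. That methylene group stands on a ring of six carbon atoms, and the ring bears five fluorine atoms. The ring carries no labelled atom.

As drawn, the reaction is `C[C:7](C)=[O+:4][O-:8].Fc1c(F)c(F)c(C[SH:2])c(F)c1F>>C[C:7](C)([O:4][OH:8])[S:2]Cc1c(F)c(F)c(F)c(F)c1F`. As drawn, from left to right, this step is an addition of the S-H bond of a single thiol molecule across a carbonyl oxide, computed in the gas phase.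

Read off the two sides, C7-S2 forms, O8-H2 forms and S2-H2 breaks. Two bonds form and one breaks. C7-O4 drops to a single bond. C7 has three neighbours in the first partner and four in the product: the two methyl groups, O4 and S2. H2 starts on S2 and ends on O8, and O4 stays joined to O8. The formal charges on O4 and O8 are gone. S2 keeps its methylene group and the fluorinated ring.

To follow the path, two conventions are needed. The setting, unless another is named: electronic energy, B3LYP-D3(BJ)/def2-SVP, the gas phase, with a barrier measured from the complex of the two partners. Bond orders are Wiberg bond orders in the IAO basis.

Where does the transition state lie? The transition state comes at 26% of the stretch of the path in which the bonds change. How far have the three forming and breaking bonds come there? Early or late is judged here by the bond orders: on average the three forming and breaking bonds have come 31% of their way at the transition state (early under 40%, late over 60%), which makes it early; the place on the way, in per cent of the stretch, is a second measure. How high is the barrier to that point? The calculation gives a 4.5 kcal/mol barrier at B3LYP-D3(BJ)/def2-SVP in the gas phase, in electronic energy, above the complex of the two partners. Beside it stands a 6.4 kcal/mol barrier at ωB97M-V/def2-TZVP//B3LYP-D3(BJ)/def2-SVP in the gas phase, in electronic energy, above the complex of the two partners.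

Do O8-H2 and S2-H2 change together or one after the other? Along the path O8-H2 and S2-H2 change together. Along the path the bonds change in one stage.

The atoms to look at next are H2, O8 and S2. 50% into the stretch of the path in which the bonds change, the electronic energy at B3LYP-D3(BJ)/def2-SVP in the gas phase stands at 3.2 kcal/mol below the complex of the two partners; C7-S2 is 2.55 Å long (bond order 0.55), O8-H2 is 1.02 Å long (0.68), S2-H2 is 1.98 Å long (0.22). C7 and S2 are the pair to look at then. 99% into that stretch the energy stands at -17.8 kcal/mol; C7-S2 is 2.01 Å long (bond order 0.86), O8-H2 is 0.99 Å long (0.78), S2-H2 is 2.24 Å long (0.09).

From the point at 99% of that stretch the energy has 9.3 kcal/mol yet to fall to the minimum at the product end of the path. The step as a whole has a -27.1 kcal/mol reaction energy at B3LYP-D3(BJ)/def2-SVP in the gas phase, in electronic energy, between the minima at the two ends of the path.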